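`C[C@H:4](F)/[CH:2]=[CH:7]\[CH:1]=[CH2:6]>>C/[C:4](F)=[CH:2]\[CH:7]=[CH:1]/[CH3:6]`

`C[C@@H:4](c1ccccc1)/[CH:2]=[CH:7]\[CH:1]=[CH2:6]>>C/[C:4](c1ccccc1)=[CH:2]\[CH:7]=[CH:1]/[CH3:6]`

Read from left to right, both reactions drawn here are of one class: each is a [1,5]-sigmatropic hydrogen shift.

The reacting frame is common to the fluoro member and the phenyl member: a chain of six carbons that holds a conjugated diene. In this diene, the double bonds C1-C6 and C2-C7 are joined through the single bond C7-C1, and C6 is the methylene end. C2 is attached to C4, a saturated carbon that carries H4 and a methyl group. In both reactions H4 passes from C4 to C6: H4-C6 forms and H4-C4 breaks. In the same step, C4-C2 rises to a double bond, C7-C1 rises to a double bond, C2-C7 drops to a single bond, and C1-C6 drops to a single bond. The one group that is changed stands on C4: a fluorine atom in the fluoro member, a phenyl group in the phenyl member. It therefore sits directly on an atom that loses a bond, the carbon that gives up H4, and four bonds along the chain from C6. Each product is again a conjugated diene, now with a methyl group at C6. Its C4 is a carbon of the diene and bears the original methyl group and the fluorine atom or the phenyl group.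

The barriers are told in electronic energy, in the gas phase; which barrier is the lower is said only for gaps over 1.0 kcal/mol; the geometries come from B3LYP-D3(BJ)/def2-SVP for both levels; a barrier means, for both members, the height above the reactant at its lowest located minimum.

At B3LYP/def2-SVP one finds a barrier of 35.8 kcal/mol for the fluoro member and of 34.5 kcal/mol for the phenyl member; between the two lies a gap of 1.3 kcal/mol, the phenyl member being the lower.

At B3LYP-D3(BJ)/def2-SVP the barrier is 34.0 kcal/mol for the fluoro member and 32.6 kcal/mol for the phenyl member; between the two lies a gap of 1.4 kcal/mol, the phenyl member being the lower.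

The barriers move by -1.8 kcal/mol for the fluoro member and by -1.9 kcal/mol for the phenyl member between B3LYP/def2-SVP and B3LYP-D3(BJ)/def2-SVP; the phenyl member's barrier less the fluoro member's makes a gap of -1.3 kcal/mol before the change and of -1.4 kcal/mol after, a move of 0.1 kcal/mol.

For the 146 pairs counted in this class, which 105 reactions make up, the same change of level moves a barrier by 1.9 kcal/mol in the median and a pair's gap by 0.4 kcal/mol, sizes without sign; eight of ten gaps move by 0.8 kcal/mol or less; of the 59 pairs whose gap is called at B3LYP/def2-SVP, the order is kept at B3LYP-D3(BJ)/def2-SVP by 51, turned round by none and too close to call for 8; the count holds this pair too.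

As for a further pair of this class, the gap at B3LYP-D3(BJ)/def2-SVP is usually found within 0.8 kcal/mol of the gap at B3LYP/def2-SVP; a barrier by itself moves by 1.9 kcal/mol in the median, at least twice as far as a gap (0.4 kcal/mol); what is counted is how the change of level carries through a pair, not the error of either level.

Worked on this pair: a move of 0.1 kcal/mol, within the 0.8 kcal/mol that eight of ten keep; the order of the two holds, with the phenyl member the lower at B3LYP/def2-SVP as at B3LYP-D3(BJ)/def2-SVP.

How often such an estimate holds was counted on some computed cases of the class; for further cases it may hold less often.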